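From the reaction as drawn, `C/[C:1]([N:9]=[N+:5]=[N-:3])=[N:7]\c1cccc(F)c1>>C[c:1]1[n:9][n:5][n:3][n:7]1-c1cccc(F)c1`, the bond to be made is N7-N3, and every pair of atoms bonded on the left stays bonded on the right, which leaves none to be broken. The step drawn here, read from left to right, is an azide-tetrazole ring closure. The reactant, `C/[C:1]([N:9]=[N+:5]=[N-:3])=[N:7]\c1cccc(F)c1`, is an open-chain azide built on C1. C1 carries a methyl group, a double bond to N7 and a single bond to N9. N9 is the inner end of the azide chain, which runs through N5, with its formal positive charge, to N3, with its formal negative charge. N7 carries a phenyl ring with fluorine at the meta position, and N3, the terminal atom of the chain, carries no substituent. The product, `C[c:1]1[n:9][n:5][n:3][n:7]1-c1cccc(F)c1`, is a neutral molecule with a five-membered ring of four nitrogen atoms and one carbon atom. Its ring atoms run C1, N9, N5, N3, N7. With the ring written in localised bonds, N7-C1 and N9-N5 each drop to a single bond and C1-N9 rises to a double bond. Reaction energies are differences between the reactant and the product, each at its lowest located minimum; the energies are electronic, in the gas phase; both levels are run on one set of geometries, from B3LYP-D3(BJ)/def2-SVP. For this step the calculation gives a reaction energy of -14.3 kcal/mol at M06-2X/def2-TZVP and of -17.1 kcal/mol at ωB97M-V/def2-TZVP: the reaction energy shifts by -2.8 kcal/mol. For this class (401 counted steps), the same change of level shifts the reaction energy by -2.4 kcal/mol in the median, by -2.9 kcal/mol to -2.2 kcal/mol in eight of ten; this step, one of those counted, lies inside that span. Given a further step of the class, the class's rule gives that step's reaction energy at ωB97M-V/def2-TZVP as the one at M06-2X/def2-TZVP less 2.4 kcal/mol; 0.5 kcal/mol is the margin, that span's farthest reach from its median; the margin is on the shift between the two levels alone, not on how accurate either level is. For this step the rule yields -14.3 kcal/mol less 2.4 kcal/mol, that is -16.7 kcal/mol; the value computed at ωB97M-V/def2-TZVP is -17.1 kcal/mol, 0.4 kcal/mol away, inside the margin.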